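Reading the labels in `O=C(C(F)(F)F)[C:5]#[N+:9][S-:3].C/[CH:2]=[N:6]/C>>C[C@H:2]1[S:3][N:9]=[C:5](C(=O)C(F)(F)F)[N:6]1C`, I have to make C5-N6 and S3-C2, and no pair of atoms bonded on the left comes apart altogether. The step drawn here, read from left to right, is a 1,3-dipolar cycloaddition of a nitrile sulfide to an imine.

The nitrile sulfide is a three-atom chain: S3 at one end with a formal negative charge, N9 in the middle with a formal positive charge, and C5 at the other end. C5 is triple-bonded to N9 and carries a ketone carbonyl, and the other side of that carbonyl bears a trifluoromethyl group. The imine has a double bond between C2 and N6; C2 carries a methyl group and one hydrogen, and N6 carries a methyl group. The product is one neutral molecule with a five-membered ring made of C2, S3, N9, C5 and N6. C5-N9 drops to a double bond, and N6-C2 drops to a single bond. The formal charges on S3 and N9 are gone. S3 now has two neighbours, C2 and N9, while N6 is bonded to three carbons: C2, C5 and its methyl carbon. C2 has four different neighbours, namely hydrogen, a methyl group, S3 and N6, and is drawn as a stereocentre with one defined hand.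

Both levels are run on one set of geometries, from B3LYP-D3(BJ)/def2-SVP; the comparison is of electronic energies in the gas phase; a reaction energy is the difference between the separate, relaxed molecules of the two sides. The reaction energy of this step is -45.7 kcal/mol at B3LYP-D3(BJ)/def2-SVP, -40.9 kcal/mol at B3LYP-D3(BJ)/def2-TZVP; the shift is +4.8 kcal/mol. Over 69 counted steps of this class, the median shift is +5.1 kcal/mol and eight of ten fall between +3.6 kcal/mol and +6.6 kcal/mol; this step, one of those counted, lies inside that span. For a further step of this class, the reaction energy at B3LYP-D3(BJ)/def2-TZVP is estimated as the one at B3LYP-D3(BJ)/def2-SVP plus 5.1 kcal/mol, usually to within 1.5 kcal/mol, that span's farthest reach from its median; it is the shift's spread that the margin measures: how near either level comes to the true value is another matter. For this step the rule yields -45.7 kcal/mol plus 5.1 kcal/mol, that is -40.6 kcal/mol; the calculation at B3LYP-D3(BJ)/def2-TZVP has -40.9 kcal/mol, a gap of 0.3 kcal/mol, inside the margin.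

How often such an estimate holds was counted on some computed cases of the class; for further cases it may hold less often.

This step's reaction energy is better taken from ωB97M-V/def2-TZVP, which on the same geometries gives -52.5 kcal/mol.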